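At the reactant end of the path, before any bond has started to change, one bicyclic molecule stands alone, and the step leads from it to two products: `COc1ccc([C:8]2=[CH:3][C@@H:1]3[CH:7]=[CH:4][C@H:6]2[C:5](=O)[O:10]3)cc1>>O=[C:5]=[O:10].COc1ccc(-[c:8]2[cH:6][cH:4][cH:7][cH:1][cH:3]2)cc1`. The step drawn here, read from left to right, is a retro-Diels-Alder loss of carbon dioxide from the bicyclic adduct of a 2-pyrone and an alkyne.

What is the skeleton of the reactant? Two bridgehead carbons, C1 and C6, each carrying one hydrogen, are joined by three bridges of two atoms each. One bridge runs from C1 through C3 and C8 to C6, with C8 and C3 drawn as a double bond. A second runs from C1 through C7 and C4 to C6, with C4 and C7 also drawn as a double bond. The third is the lactone bridge: O10, the ring oxygen, is bonded to C1, and C5, a carbonyl carbon, is bonded to C6.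

What sits on and next to the reacting atoms? C3, C4 and C7 each bear one hydrogen, as the bridgeheads do. C8 bears the one substituent of the skeleton, a para-methoxyphenyl group, and C8 is bonded directly to the bridgehead C6. So the aryl group stands next to the carbon that holds C5, while the neighbours of C1 are C3, C7 and O10, with hydrogen on both of the carbons. C5 carries its carbonyl oxygen and no hydrogen.

Which bonds break, and what leaves? Two bonds break: C6-C5 and C1-O10. These are the two links that tie the lactone bridge to the bridgeheads. No new bond forms between separate atoms in this step. C5, O10 and the carbonyl oxygen depart as carbon dioxide, `O=[C:5]=[O:10]`, and O10-C5 rises to a double bond.

What becomes of the carbons left behind? C1, C3, C8, C6, C4 and C7 already form a six-membered ring in the reactant, and this ring ends as the benzene ring of `COc1ccc(-[c:8]2[cH:6][cH:4][cH:7][cH:1][cH:3]2)cc1`. C6-C4, C6-C8, C7-C1 and C1-C3, all drawn single in the reactant, gain double-bond character. C8-C3 and C4-C7 end as ring bonds of the benzene. C8 keeps its aryl group, and the other five ring carbons each keep their hydrogen.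

Where on the path from this bicycle to these two products does the saddle point stand, and where does that place the step among its like?

At B3LYP-D3(BJ)/def2-SVP in the gas phase: electronic energies, counted from the minimum at the reactant end of the path; a bond's progress is the share made of its change in Wiberg bond order between the path's two ends. 12.7 kcal/mol up to the saddle point, -52.3 kcal/mol from end to end of the path. At the saddle point C6-C5 measures 1.70 Å (bond order 0.70) and C1-O10 measures 1.94 Å (bond order 0.45). At the saddle point the two breaking bonds have come 37% of their way on the mean; its class, 372 steps computed alike, has a median of 39%, with eight of ten from 36% to 41%: this step lies at the lower edge of that span, within a point of its end. Halved at the median of their reaction energies, -53.4 kcal/mol, these steps show a median of 39% at the saddle points of the more downhill half and of 39% in the other half: within a point of each other: in this class the two halves do not part; this step is of the less downhill half. From class to class: of the 167 classes computed alike, the third whose median reaction energies are the most downhill (-107.9 kcal/mol to -35.0 kcal/mol) has its classes' saddle points at a median of 26%, the middle third 39%, the third at the uphill end (-7.8 kcal/mol to +38.4 kcal/mol) 51%; this step's class, at -53.4 kcal/mol, is of the first third; for related steps textbooks know this direction, the more downhill the earlier the saddle point, as the Hammond postulate. Over the steps of this step's class the bond in C6-C5's place is the further along at the saddle point in 0 of every 100, the one in C1-O10's place in 83; in 17 the two are level or no call can be made; in this step C1-O10 is the further along. A next step of this step's class has 3 points to allow for around the class's median: eight of ten or more of its steps keep within that.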